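A: Look at the reactant as drawn, `O=[CH:7][CH2:1][CH2:8][NH2:9]`. It is an open chain. The aldehyde carbon C7 carries the oxygen and one hydrogen, and it is bonded to the methylene C1. C1 is bonded to the methylene C8, and C8 carries the amino nitrogen N9.

B: And the two ways it can fall apart?

A: Channel 1 is `O=[CH:7][CH2:1][CH2:8][NH2:9]>>[CH2:1]=[CH2:8].O=[CH:7][NH2:9]`. Here C1-C7 breaks, C8-N9 breaks, and N9-C7 forms. The reacting atoms make a ring of four. C1 and C8 are found in the ethylene product, C7 and N9 in the amide product.

B: Channel 2?

A: That is `[CH:7](=[O:5])[CH2:1][CH2:8][NH2:9]>>[O+:5]#[C-:7].[CH2:1]=[CH2:8].[NH3:9]`. C1-C7 breaks and C8-N9 breaks here too. In addition C7-H7 breaks and N9-H7 forms. The reacting atoms make a ring of five, and the product side holds three molecules.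

B: What would one say from the drawings alone?

A: The forecaster reasoned that a closed array of four centres could not keep its electron pairs in phase. It thought that the carbonyl group would help the nitrogen lone pair only slightly. For the five-atom ring the forecaster argued that six electrons in a closed loop would be an allowed count. It reasoned that the aldehyde hydrogen would be easy to hand over to the amino nitrogen. The forecaster expected that channel 2 would have the barrier beneath the other, with a clear gap.

B: Then the saddle points, geometry to begin with.

A: For the four-atom ring the calculation gives N9-C7 at 1.55 Å and C1-C7 at 1.90 Å and C8-N9 at 1.98 Å at the transition state of channel 1. For the five-atom ring it gives N9-H7 at 1.10 Å and C7-H7 at 1.70 Å and C8-N9 at 1.69 Å and C1-C7 at 1.99 Å at the transition state of channel 2.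

B: How far have the bonds changed? Define the measure.

A: A word on terms: by bond order is meant the Wiberg bond order in the IAO basis, at B3LYP-D3(BJ)/def2-SVP on the data set's geometries. On that measure, the three forming and breaking bonds have made 56% of their change in bond order on average at the transition state of channel 1, and the four forming and breaking bonds have made 53% of their change in bond order on average at the transition state of channel 2. On position the calculation says that the transition state is central in both channels.

B: Are the bonds within each ring even with one another?

A: In the four-atom ring, at the transition state of channel 1, C1-C7 is less advanced than N9-C7. In the five-atom ring, at the transition state of channel 2, C8-N9 is less advanced than N9-H7, and at the transition state of channel 2, C1-C7 is less advanced than C7-H7. As an overall figure, the synchronicity at the transition state of channel 1, 0.91, is larger than that at the transition state of channel 2, 0.78.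

B: Now energies. State the convention.

A: The convention: unless something else is named, an energy here is an electronic energy at B3LYP-D3/TZVP in the gas phase, and a barrier is counted from the reactant as the data set optimised it on its own. The energies are the RGD1 data set's own, at B3LYP-D3/TZVP; the set assigned each saddle point to its reaction with a trained classifier and reports no path followed from any of them at a DFT level; bond orders and charges are ours, at B3LYP-D3(BJ)/def2-SVP on the data set's geometries.

B: Which barrier sits where?

A: On the ranking of the two: the blind forecast that channel 2 would have the lower barrier does not hold: the barrier in electronic energy at B3LYP-D3/TZVP in the gas phase (above the reactant as the data set optimised it on its own) on channel 1, 59.2 kcal/mol, is lower than that on channel 2, 66.7 kcal/mol. On the size of the gap: the blind forecast of 8.0 kcal/mol for the gap by which channel 2 would lie below the other, both barriers taken in electronic energy at B3LYP-D3/TZVP in the gas phase (above the reactant as the data set optimised it on its own), came out 15.5 kcal/mol too large.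

B: And the difference itself?

A: The calculation finds that the barrier in electronic energy at B3LYP-D3/TZVP in the gas phase (above the reactant as the data set optimised it on its own) of channel 2 lies 7.5 kcal/mol above that of channel 1. No winner is named among these channels: the data set holds further channels from this reactant that are not told here.

B: The two product sides?

A: The calculation finds that the reaction energy in electronic energy at B3LYP-D3/TZVP in the gas phase (between the molecules of the two sides, each as the data set optimised it on its own) on channel 2, 19.4 kcal/mol, is higher than that on channel 1, 3.5 kcal/mol.

B: One bond breaks in both channels next to nitrogen. How do its two lengths compare?

A: The calculation finds that C8-N9 at the transition state of channel 2, 1.69 Å, is shorter than that bond at the transition state of channel 1, 1.98 Å.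

B: Does that distance go along with the barrier in this pair?

A: In this pair the lower barrier in electronic energy at B3LYP-D3/TZVP in the gas phase goes with the longer C8-N9 distance at the transition state.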